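`CO[C+]([CH:4]=[CH2:1])/[CH:9]=[CH:6]/C(C)(C)C`

Which bonds have to be made and broken? Keep your eye on C1-C6, C1-C4 and C9-C6 as you read the reaction: `CO[C+]([CH:4]=[CH2:1])/[CH:9]=[CH:6]/C(C)(C)C>>COC1=[CH:9][C@H:6](C(C)(C)C)[CH2:1][CH+:4]1`. The step drawn here, read from left to right, is a 4 pi electrocyclic ring closure of a pentadienyl cation.

Now look at the left-hand side. What is this molecule? It is an open chain of five carbons, C1, C4, a central carbon without a label, C9 and C6, and it carries one positive charge, drawn on that central carbon. The central carbon also bears a methoxy group, attached through its oxygen. On one side of it stands a vinyl arm: C4 bears one hydrogen, and C1 is a methylene end, joined to C4 by a double bond. On the other side stands a second arm, with C9 doubly bonded to C6, and the central carbon and the group on C6 are drawn trans across that double bond. What sits on C6? A tert-butyl group and one hydrogen.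

What must happen to these atoms? The two ends of the chain, C1 and C6, have to meet: C1-C6 is the one new bond, and it closes the ring. Nothing is broken outright. C1-C4 drops to a single bond, and C9-C6 drops to a single bond.

What is new on the right-hand side? A five-membered ring of carbons. C1 is now a ring methylene, C6 is a stereocentre bearing its tert-butyl group and its hydrogen, C9 is doubly bonded to the methoxy-bearing carbon, and the positive charge is drawn on C4, which keeps its one hydrogen.

Geometries from B3LYP-D3(BJ)/def2-SVP; on them electronic energies in the gas phase, barriers from the reactant at its lowest located minimum. -0.7 kcal/mol: by so much this step's barrier moves from M06-2X/def2-TZVP, 21.3 kcal/mol, to ωB97M-V/def2-TZVP, 20.6 kcal/mol. For that change the class's median is -1.2 kcal/mol over 87 steps computed alike; eight of ten lie between -1.7 kcal/mol and -0.7 kcal/mol; this step lies at the upper edge of that span. For a next step of this class computed alike: add the class's median to the barrier at M06-2X/def2-TZVP and allow for 0.5 kcal/mol: in eight of ten or more of these steps the sum lay that near the barrier at ωB97M-V/def2-TZVP. For this step the sum is 20.1 kcal/mol and the barrier at ωB97M-V/def2-TZVP 20.6 kcal/mol: 0.5 kcal/mol apart, within the allowance; taken as it is, the barrier at M06-2X/def2-TZVP misses that at ωB97M-V/def2-TZVP by 0.7 kcal/mol; this step is itself among the 87 steps counted.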